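What could the forecaster see, and what stayed hidden from it? It could see the structures and the bonds that change, and it could see no number of the calculation. The step as drawn is `COC(=O)C[N+:5](=[CH2:7])[O-:8].Fc1cc(F)cc([C:2]#[CH:4])c1>>COC(=O)C[N:5]1[CH2:7][CH:4]=[C:2](c2cc(F)cc(F)c2)[O:8]1`. The step drawn here, read from left to right, is a 1,3-dipolar cycloaddition of a nitrone to an alkyne. Partner A is `[CH2:7]=[N+:5]([O-:8])CC(=O)OC`, which bears N5, C7 and O8, and partner B is `[CH:4]#[C:2]c1cc(F)cc(F)c1`, which bears C2 and C4.

What does the drawing settle by itself? N5 carries a formal positive charge and O8 a formal negative one. C7 is a methylene end doubly bonded to N5, and a further methylene joins N5 to the ester group. C4 is the terminal carbon of the alkyne, and C2 bears the aryl ring with its two fluorine atoms. Two bonds form, C7-C4 and O8-C2, and a five-membered ring closes through N5, C7, C4, C2 and O8. C7-N5 drops to a single bond, and C4-C2 is drawn triple on the left and double on the right. The drawing gives neither a height nor a distance.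

What could be reasoned from there? The forecaster reasoned that the alkyne would be stiff and would resist the bending needed to reach the cyclic geometry. That should put the barrier above the one for an equivalent alkene. It expected the very reactive nitrone to offset part of that cost. The forecaster reasoned that the open methylene end C7 would reach for the terminal C4. O8 should then approach C2 at the aryl end. The forecaster expected both forming bonds to be still long at the saddle point and the alkyne to be only slightly bent. From this it concluded that the transition state should sit early on the path.

Each of these claims needs its own number, and the distances are the plainest place to start. The optimised saddle point has C7-C4 measuring 2.16 Å at the transition state. The forecast of 2.18 Å for C7-C4 came out 0.02 Å too long, which counts as a hit. The same structure has O8-C2 measuring 2.27 Å. The forecast of 2.30 Å for O8-C2 came out 0.03 Å too long, which counts as a hit. For scale, the path ends with C7-C4 measuring 1.51 Å at the product end of the path and O8-C2 measuring 1.37 Å.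

A distance alone leaves open how much bond exists across it, and that has to be known next. By bond order is meant the Wiberg bond order in the IAO basis, by charge the IAO charge, at B3LYP-D3(BJ)/def2-SVP. The saddle point has C7-C4 with a bond order of 0.35 at the transition state and O8-C2 with a bond order of 0.24. Around the rest of the ring the structure has C7-N5 with a bond order of 1.39, C4-C2 with a bond order of 2.47 and N5-O8 with a bond order of 1.25.

How far have the new bonds come on their way? C7-C4 has covered 34% of the way to its product bond order, and O8-C2 has covered 23% of the way to its product bond order. The two forming bonds have made 29% of their change in bond order on average. The blind forecast that the transition state would be early holds: the saddle point is early.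

Does anything lie between the two ends of the path? The path has a single stage. And does charge pass from one molecule to the other on the way up? Partner A has given up 0.04 e of charge at the transition state, and partner B has taken up 0.04 e of charge at the transition state. Which pair of frontier orbitals stands nearer in energy? The gap from the HOMO of partner B to the LUMO of partner A at B3LYP-D3(BJ)/def2-SVP, 6.1 eV, is larger than the gap from the HOMO of partner A to the LUMO of partner B at B3LYP-D3(BJ)/def2-SVP, 4.7 eV.

That leaves the question of cost, and a cost is only meaningful once its terms are fixed. Energies are given in electronic energy at ωB97M-V/def2-TZVP//B3LYP-D3(BJ)/def2-SVP in the gas phase and a barrier is counted from the separated molecules, unless something else is named. What does it take to bend both molecules into this shape, and what comes back from their contact? The 12.2 kcal/mol of electronic energy to distort partner A, the 9.7 kcal/mol of electronic energy to distort partner B and the electronic interaction energy of -19.3 kcal/mol between them add up to the barrier of 2.6 kcal/mol in electronic energy above the separated molecules at B3LYP-D3(BJ)/def2-SVP in the gas phase. Across the whole step, the calculation has a reaction energy of -56.2 kcal/mol at ωB97M-V/def2-TZVP//B3LYP-D3(BJ)/def2-SVP in the gas phase, in electronic energy, between the separate, relaxed molecules of the two sides.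

One more thing has to be asked before any height is accepted: how much does it depend on the method used for the energy? One set of structures, the saddle point and the minima on both sides as optimised at B3LYP-D3(BJ)/def2-SVP, gives a barrier in electronic energy above the separated molecules in the gas phase of 2.6 kcal/mol at B3LYP-D3(BJ)/def2-SVP, 8.1 kcal/mol at B3LYP-D3(BJ)/def2-TZVP, 7.6 kcal/mol at M06-2X/6-311+G(d,p), 4.7 kcal/mol at M06-2X/6-31G(d) and 8.9 kcal/mol at ωB97M-V/def2-TZVP. The blind forecast of 14.5 kcal/mol for the barrier in electronic energy above the separated molecules at ωB97M-V/def2-TZVP//B3LYP-D3(BJ)/def2-SVP in the gas phase came out 5.6 kcal/mol too high.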